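`C=[C:8](O)[C:5](=[O:1])[C:7](=C)C`

Look at what sits around the carbonyl carbon C5 in this ketone. C5 carries O1 by a double bond and has two carbon neighbours, C8 and C7. C8 bears a hydroxy group and a methylene end. C7 bears a methyl group and a methylene end. Here is the reaction as drawn: `C=[C:8](O)[C:5](=[O:1])[C:7](=C)C>>[O+:1]#[C-:5].C=[C:8](O)[C:7](=C)C`. What can you read off it? C5-C8 breaks, C5-C7 breaks and C8-C7 forms. C5 leaves with O1 as carbon monoxide, and C8 and C7 stay with their groups in one diene.

What would you expect from these structures alone? The forecaster reasoned that taking two carbon-carbon bonds off one carbonyl carbon in a single passage would be expensive. It expected a barrier above ordinary pericyclic values. Which bond should give way? The forecaster judged C8 to be electron rich (probably a mistake, since the hydroxy group enriches the enol's methylene end rather than C8 itself) and the better migrating partner. It reasoned that C5-C7 would loosen first while C8 swung from C5 toward C7. C5-C8 should then be released last as the carbon monoxide departed. The transition state should therefore lie late with C8-C7 largely made. The forecaster argued that the rupture of C5-C7 with formation of C8-C7 would be one event and the scission of C5-C8 a distinct second one. The path should therefore run in two stages.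

Now walk the path with the calculation. Unless something else is named, an energy here is an electronic energy at B3LYP-D3(BJ)/def2-SVP in the gas phase, and a barrier is counted from the minimum at the reactant end of the path. Bond orders are Wiberg bond orders in the IAO basis and charges are IAO charges. Look at the three bonds C8-C7, C5-C8 and C5-C7: at 2% of the stretch of the path in which the bonds change the electronic energy at B3LYP-D3(BJ)/def2-SVP in the gas phase is 25.2 kcal/mol above the minimum at the reactant end of the path, with C8-C7 at 2.29 Å (bond order 0.03), C5-C8 at 1.51 Å (0.92), C5-C7 at 1.52 Å (0.93).

Where does the transition state lie? The transition state comes at 37% of the stretch of the path in which the bonds change. On its position, the blind forecast that the transition state would be late does not hold: the three forming and breaking bonds have made 29% of their change in bond order at the transition state, on average: by that measure (under 40% early, over 60% late) it is early; where it lies on the way, in per cent of the stretch, is another measure.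

How high is that saddle point? The calculation gives a 92.4 kcal/mol barrier in electronic energy above the minimum at the reactant end of the path at ωB97M-V/def2-TZVP//B3LYP-D3(BJ)/def2-SVP in the gas phase. The path's own figure is a 90.3 kcal/mol barrier in electronic energy above the minimum at the reactant end of the path at B3LYP-D3(BJ)/def2-SVP in the gas phase. The blind forecast of 68.0 kcal/mol for the barrier in electronic energy above the minimum at the reactant end of the path at B3LYP-D3(BJ)/def2-SVP in the gas phase came out 22.3 kcal/mol too low.

Do the bonds move together or one after the other? Along the path C5-C7 changes before C5-C8, and along the path C5-C8 lags behind C8-C7. On the pair that meets at C7, the blind forecast that C5-C7 would change before C8-C7 along the path stays open: the calculation does not settle it. The forecast that the path would run in two stages does not hold: along the path the bonds change in one stage.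

Next, keep your eye on C5-C8: at 75% of the stretch of the path in which the bonds change the electronic energy at B3LYP-D3(BJ)/def2-SVP in the gas phase is 57.4 kcal/mol above the minimum at the reactant end of the path, with C8-C7 at 1.56 Å (bond order 0.92), C5-C8 at 1.68 Å (0.60), C5-C7 at 2.29 Å (0.06). The point at 75% of that stretch is not the path's end: its energy stands 51.1 kcal/mol above the minimum at the product end of the path. The step has a reaction energy of 6.3 kcal/mol in electronic energy between the minima at the two ends of the path at B3LYP-D3(BJ)/def2-SVP in the gas phase. For steps of this kind the more reliable ωB97M-V/def2-TZVP puts the reaction energy about 7 kcal/mol lower than B3LYP-D3(BJ)/def2-SVP does, which would make it about -1 kcal/mol for this step.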